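Student: If somebody sees only the drawn structures of this ring opening, how close can that person come to the transition state and its barrier?

Tutor: Let us begin with what the forecaster could see. It had the drawn structures, the list of bonds that change, the method and the medium. It had no number of the calculation at all. The starting molecule is `C[C@@H:2]1[C:4](=O)[NH:9][C@H:8]1C`, a ring of four atoms made of C2, C4, N9 and C8. C4 carries the oxygen, C2 and C8 each carry a methyl group, and N9 carries a hydrogen. The products are `[H]/[N:9]=[CH:8]\C` and `C[CH:2]=[C:4]=O`. The whole change is `C[C@@H:2]1[C:4](=O)[NH:9][C@H:8]1C>>[H]/[N:9]=[CH:8]\C.C[CH:2]=[C:4]=O`. Two ring bonds break, C8-C2 and N9-C4. The two remaining ring bonds, C2-C4 and C8-N9, are drawn single in the ring, and each rises to a double bond in the fragments.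

From there the forecaster reasoned by running the reaction in reverse. It pictured the nitrogen attacking the carbonyl carbon of the other fragment, and it thought that the carbon-carbon bond would close only afterwards. Read in the direction of ring opening, the carbon-carbon bond should then be stretched a long way at the saddle point. The amide bond was expected to be stretched to a smaller degree, since the forecaster thought that the neighbouring carbonyl group would stabilise it. On the cost, the forecaster argued that the small ring and the two methyl groups should help. It also reasoned that parting a carbon-carbon bond with the amide bond still tight should be expensive. With one bond expected to be largely gone and the other only partly, the forecaster judged that the transition state would be central.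

Now to the calculation, starting with geometry. In the ring as optimised we find C8-C2 at 1.56 Å at the reactant end of the path and N9-C4 at 1.37 Å. The reacting atoms form a ring of four atoms at the saddle point, and it has a single imaginary frequency of 344i cm-1. There the carbon-carbon distance stands as C8-C2 at 2.56 Å at the transition state. On this distance, the forecast of 2.25 Å for C8-C2 was 0.31 Å too short. The amide bond appears as N9-C4 at 1.60 Å. The forecast of 1.75 Å for N9-C4 was 0.15 Å too long, which counts as a hit.

Lengths alone do not tell how much bonding is left. A word on terms: by bond order is meant the Wiberg bond order in the IAO basis, by charge the IAO charge, at B3LYP-D3(BJ)/def2-SVP. By that count, the bond order of N9-C4 at the transition state, 0.70, is larger than that of C8-C2, 0.27. Expressed as progress, C8-C2 has made 72% of its change in bond order at the transition state, and N9-C4 has made 42% of its change in bond order. The two bonds that stay show a C2-C4 bond order of 1.35 and a C8-N9 bond order of 1.27. Over both breaking bonds, the two breaking bonds have made 57% of their change in bond order on average. As to where the saddle point lies along the way, the blind forecast that the transition state would be central holds: the saddle point is central.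

What remains is the energy. For what comes now, energies are given in electronic energy at M06-2X/def2-TZVP//B3LYP-D3(BJ)/def2-SVP in the gas phase, unless something else is named, and a barrier is counted from the minimum at the reactant end of the path. The two ends of the path are separated by a 34.2 kcal/mol reaction energy in electronic energy between the minima at the two ends of the path at M06-2X/def2-TZVP//B3LYP-D3(BJ)/def2-SVP in the gas phase. For the climb to the saddle point the computed result is a barrier in electronic energy above the minimum at the reactant end of the path at M06-2X/def2-TZVP//B3LYP-D3(BJ)/def2-SVP in the gas phase that comes to 65.3 kcal/mol. Set against that figure, the blind forecast of 47.0 kcal/mol for the barrier in electronic energy above the minimum at the reactant end of the path at M06-2X/def2-TZVP//B3LYP-D3(BJ)/def2-SVP in the gas phase was 18.3 kcal/mol too low.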